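Two bonds form in `CCC/[CH:2]=[N+:7]1/CCC(=O)[N-:9]1.[CH2:5]=[O:4]>>CCC[C@H:2]1[N:7]2CCC(=O)[N:9]2[O:4][CH2:5]1`: C2-C5 and N9-O4. C2-N7 drops to a single bond, and C5-O4 drops to a single bond. As drawn, from left to right, this step is a 1,3-dipolar cycloaddition of an azomethine imine to a carbonyl group. This way round is one of two ways in which these two partners could add; calculation alone does not settle which way such partners take in an experiment. Partner A is `CCC/[CH:2]=[N+:7]1/CCC(=O)[N-:9]1`, which bears C2, N7 and N9, and partner B is `[CH2:5]=[O:4]`, which bears O4 and C5.

In partner A, C2 bears a propyl chain and one hydrogen, N7 carries the formal positive charge, and N9 carries the formal negative charge beside the ring carbonyl group. The ring of partner A has five members and holds both nitrogens. In partner B, C5 is a bare methylene end with two hydrogens, and O4 is its carbonyl oxygen. Each partner thus offers two reacting ends: C2 meets C5, and N9 meets O4. Three questions stay open. Do the new bonds grow at one pace, or does one run ahead of the other? Which partner gives up electrons on the way? What does it cost to bend each partner into shape?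

Start with the geometry at the saddle point. The optimised structure has lengths of 1.74 Å for C2-C5 and 2.15 Å for N9-O4 at the transition state, against C2-C5 at 1.57 Å at the product end of the path and N9-O4 at 1.51 Å. How far has each bond come? The bond orders are of Wiberg's kind, in the IAO basis and the charges are IAO charges, at B3LYP-D3(BJ)/def2-SVP. C2-C5 stands at 73% of its change in bond order at the transition state, and N9-O4 stands at 34% of its change in bond order. At the transition state, N9-O4 is less advanced than C2-C5, with a synchronicity of 0.63 at the transition state. Along the path, the saddle point is central, and on average the two forming bonds stand at 53% of their change in bond order at the transition state. The two drawn double bonds of the partners stand at a bond order of 1.10 for C2-N7 and a bond order of 1.34 for C5-O4.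

Now the flow of electrons. Partner A has given up 0.31 e of charge at the transition state, and partner B has taken up 0.31 e of charge at the transition state. The charge at the reacting nitrogen runs from -0.37 e on N9 at the reactant end of the path to -0.16 e on N9 at the transition state. The frontier orbitals offer a second view of the same question: the gap from the HOMO of partner B to the LUMO of partner A at B3LYP-D3(BJ)/def2-SVP, 5.9 eV, is larger than the gap from the HOMO of partner A to the LUMO of partner B at B3LYP-D3(BJ)/def2-SVP, 4.7 eV.

How high is the barrier? Unless something else is named, an energy here is an electronic energy at ωB97M-V/def2-TZVP on geometries from B3LYP-D3(BJ)/def2-SVP in the gas phase and a barrier is counted from the complex of the two partners. The calculation gives a barrier that comes to 26.7 kcal/mol in electronic energy above the complex of the two partners at ωB97M-V/def2-TZVP//B3LYP-D3(BJ)/def2-SVP in the gas phase. The computed step ends with a reaction energy of 14.0 kcal/mol in electronic energy between the minima at the two ends of the path at ωB97M-V/def2-TZVP//B3LYP-D3(BJ)/def2-SVP in the gas phase.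

Now the cost of bending. The electronic distortion energy of partner B at B3LYP-D3(BJ)/def2-SVP in the gas phase, 21.8 kcal/mol, is smaller than that of partner A, 29.2 kcal/mol. Against these costs stands an electronic interaction energy of -36.4 kcal/mol between the two distorted partners at the transition state at B3LYP-D3(BJ)/def2-SVP in the gas phase.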